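As drawn, the alkene `C/[CH:2]=[CH:3]\Cl` bears a methyl group on C2 and a chlorine atom on C3, and each of these two carbons also carries one hydrogen. The partner `C[C:4](=[O:10])[O:7][OH:8]` is a peracid: a methyl group stands on C4, C4 is doubly bonded to O10 and singly bonded to O7, O7 is joined to O8, and O8 carries H8. Its reacting atoms make up a chain that runs from O10 through C4 and O7 to O8 and on to H8, and the methyl group on C4 is the one substituent along that chain. The whole change reads `C/[CH:2]=[CH:3]\Cl.C[C:4](=[O:10])[O:7][OH:8]>>C[C@H:2]1[C@@H:3](Cl)[O:8]1.C[C:4]([OH:10])=[O:7]`. The step drawn here, read from left to right, is an epoxidation of an alkene by a peracid (the Prilezhaev reaction).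

Two molecules stand on the right. The epoxide `C[C@H:2]1[C@@H:3](Cl)[O:8]1` is a three-membered ring of C2, C3 and O8, in which the methyl group remains on C2 and the chlorine atom remains on C3. The acid `C[C:4]([OH:10])=[O:7]` keeps its methyl group on C4, with the former H8 now on O10 and with O7 as the carbonyl oxygen.

O8 is the atom that passes from one partner to the other. C2-O8 forms and C3-O8 forms, so both alkene carbons become bonded to the same oxygen, and O8-O7 breaks. The two new carbon-oxygen bonds end at carbons that carry different groups: C2-O8 at the carbon with the methyl group, C3-O8 at the carbon with the chlorine atom. C2-C3 drops to a single bond. H8 moves between two oxygens of the peracid: O8-H8 breaks and H8-O10 forms. Within the remaining carboxyl unit, O7-C4 rises to a double bond and C4-O10 drops to a single bond. Three bonds form and two break, and three further bonds change their order, all in the one step as drawn. The two ends of the step name these bonds; they leave open how far each of them has come at the saddle point of the path that joins those ends.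

At B3LYP-D3(BJ)/def2-SVP in the gas phase: electronic energies, counted from the complex of the two partners; a bond's progress is the share made of its change in Wiberg bond order between the path's two ends. 20.3 kcal/mol is the barrier, -57.8 kcal/mol the reaction energy. The saddle point has C2-O8 at 1.94 Å (bond order 0.37), C3-O8 at 2.18 Å (bond order 0.26), H8-O10 at 1.59 Å (bond order 0.17), O8-H8 at 1.02 Å (bond order 0.69) and O8-O7 at 1.86 Å (bond order 0.49). 30%: so far, on the mean, the several forming and breaking bonds have come at the saddle point; over 120 steps of the class, computed alike, the median is 28%, and the middle eight tenths run from 23% to 32%: this step lies inside that span. Up to a reaction energy of -52.6 kcal/mol, their median, these steps make up the more downhill half, with saddle points at a median of 27%; the other half at 29%: in this class the bonds have come less far at the saddle points of the more downhill steps; this step is of the more downhill half. Three classes computed alike, in the order of their median reaction energies, each with that median and with the median of how far the bonds have come at its saddle points: this step's class, 120 steps: -52.6 kcal/mol, 28%; a rearrangement of an isocyanide to a nitrile, 195 steps: -19.3 kcal/mol, 61%; a cheletropic loss of sulfur dioxide from a 3-sulfolene to a diene, 408 steps: +1.1 kcal/mol, 54%. At the more reliable ωB97M-V/def2-TZVP the median reaction energy for the cheletropic loss of sulfur dioxide from a 3-sulfolene to a diene would be about +14 kcal/mol in place of +1.1 kcal/mol.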